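`O=C1CC[N+:4](=[CH2:5])[N-:7]1.COC(=O)O[CH:1]=[CH2:9]`

Two bonds to make here, C5-C1 and N7-C9, in `O=C1CC[N+:4](=[CH2:5])[N-:7]1.COC(=O)O[CH:1]=[CH2:9]>>COC(=O)O[C@H:1]1[CH2:5][N:4]2CCC(=O)[N:7]2[CH2:9]1`. Nothing comes apart as drawn. C5-N4 drops to a single bond. C1-C9 drops to a single bond as well.

As drawn, from left to right, this step is a 1,3-dipolar cycloaddition of an azomethine imine to an alkene.

Reading the structures: `[CH2:5]=[N+:4]1CCC(=O)[N-:7]1` has a five-membered ring made of N4, N7, the carbonyl carbon bonded to N7, and two methylene carbons. N4 carries the plus charge and the double bond out to the methylene carbon C5, and N7 carries the minus charge. In `[CH2:9]=[CH:1]OC(=O)OC` the alkene runs between C1 and C9. C1 carries the methoxycarbonyloxy group through its oxygen, and C9 is a methylene end. C5 has to bond to the carbon that bears oxygen, N7 to the methylene end. In `COC(=O)O[C@H:1]1[CH2:5][N:4]2CCC(=O)[N:7]2[CH2:9]1` both formal charges are gone, and C1, C5, N4, N7 and C9 make up a new five-membered ring, fused to the old ring through N4 and N7.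

The saddle point is endo, with the methoxycarbonyloxy group as the reference group. The saddle point and the minima on both sides were optimised at B3LYP-D3(BJ)/def2-SVP in the gas phase, and every other level here is a single point on those geometries. How high is the barrier at the geometry's own level? What does each other level give on the same structures? How far does each value lie from the first one?

Energies are given in electronic energy at B3LYP-D3(BJ)/def2-SVP in the gas phase and a barrier is counted from the separated molecules, unless something else is named. The calculation finds a barrier of 5.2 kcal/mol in electronic energy above the separated molecules at B3LYP-D3(BJ)/def2-SVP in the gas phase.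

Now the other levels. Two of them share one basis set. The first of this pair gives a barrier of 13.5 kcal/mol in electronic energy above the separated molecules at B3LYP/6-31G(d)//B3LYP-D3(BJ)/def2-SVP in the gas phase. Its partner gives a barrier of 4.8 kcal/mol in electronic energy above the separated molecules at B3LYP-D3(BJ)/6-31G(d)//B3LYP-D3(BJ)/def2-SVP in the gas phase. The remaining two share a different basis set. The third level gives a barrier of 11.3 kcal/mol in electronic energy above the separated molecules at M06-2X/def2-TZVP//B3LYP-D3(BJ)/def2-SVP in the gas phase. The fourth gives a barrier of 10.1 kcal/mol in electronic energy above the separated molecules at ωB97M-V/def2-TZVP//B3LYP-D3(BJ)/def2-SVP in the gas phase.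

What about the product side of the step? The geometry's own level gives a -42.8 kcal/mol reaction energy in electronic energy between the separate, relaxed molecules of the two sides at B3LYP-D3(BJ)/def2-SVP in the gas phase. The pair sharing one basis set gives a -34.7 kcal/mol reaction energy in electronic energy between the separate, relaxed molecules of the two sides at B3LYP/6-31G(d)//B3LYP-D3(BJ)/def2-SVP in the gas phase and a -42.7 kcal/mol reaction energy in electronic energy between the separate, relaxed molecules of the two sides at B3LYP-D3(BJ)/6-31G(d)//B3LYP-D3(BJ)/def2-SVP in the gas phase. The remaining pair gives a -42.1 kcal/mol reaction energy in electronic energy between the separate, relaxed molecules of the two sides at M06-2X/def2-TZVP//B3LYP-D3(BJ)/def2-SVP in the gas phase and a -45.5 kcal/mol reaction energy in electronic energy between the separate, relaxed molecules of the two sides at ωB97M-V/def2-TZVP//B3LYP-D3(BJ)/def2-SVP in the gas phase.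

Back to the barriers, each set against the geometry's own level, in the same order as before. For the first of the pair, going from B3LYP-D3(BJ)/def2-SVP to B3LYP/6-31G(d)//B3LYP-D3(BJ)/def2-SVP, in electronic energy in the gas phase, raises the barrier, counted from the separated molecules, by 8.3 kcal/mol. For its partner, going from B3LYP-D3(BJ)/def2-SVP to B3LYP-D3(BJ)/6-31G(d)//B3LYP-D3(BJ)/def2-SVP, in electronic energy in the gas phase, moves the barrier, counted from the separated molecules, by 0.4 kcal/mol: the two values count as about the same. For the third, going from B3LYP-D3(BJ)/def2-SVP to M06-2X/def2-TZVP//B3LYP-D3(BJ)/def2-SVP, in electronic energy in the gas phase, raises the barrier, counted from the separated molecules, by 6.1 kcal/mol. For the fourth, going from B3LYP-D3(BJ)/def2-SVP to ωB97M-V/def2-TZVP//B3LYP-D3(BJ)/def2-SVP, in electronic energy in the gas phase, raises the barrier, counted from the separated molecules, by 4.9 kcal/mol.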